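The azide `N#CC[N:1]=[N+:3]=[N-:9]` is a chain of three nitrogens. N1 carries a cyanomethyl group, N3 stands in the middle with nothing on it, and N9 at the far end is bare. The alkene `[CH2:6]=[C:4](C)C` has two unlike ends as well: C4 bears two methyl groups, while C6 is a methylene end with two hydrogens. Two unlike ends on each side give two ways of joining the molecules.

Which bonds does each way make? In both, N1 and N9 end up bonded to the two alkene carbons, C4-C6 drops to a single bond and N1-N3 drops to a single bond. The path called substituted carbon at terminal nitrogen runs `N#CC[N:1]=[N+:3]=[N-:9].C[C:4](C)=[CH2:6]>>C[C:4]1(C)[N:9]=[N:3][N:1](CC#N)[CH2:6]1`. There N1-C6 and N9-C4 form, and the ring `CC1(C)CN(CC#N)N=N1` results, with the methylene carbon bonded to the nitrogen that holds the cyanomethyl group. The path called substituted carbon at substituted nitrogen runs `N#CC[N:1]=[N+:3]=[N-:9].C[C:4](C)=[CH2:6]>>C[C:4]1(C)[N:1](CC#N)[N:3]=[N:9][CH2:6]1`. There N1-C4 and N9-C6 form, and the ring `CC1(C)CN=NN1CC#N` results, with the dimethyl carbon bonded to that same nitrogen. Each product is a ring of five atoms.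

Which pairing should need the lower barrier? The forecaster reasoned that the cyano group would pull electron density out of the azide. It reasoned that C6 would be the nucleophilic end of the alkene and that C4 would carry the positive character. The forecaster thought that the two methyl groups would support that charge. The forecaster expected that the larger lobe of the empty azide orbital would lie on N9. It expected C6 to pair with N9 and C4 to pair with N1. The forecaster thought that the rival pairing would send the charge flow the wrong way. The forecaster expected that the substituted carbon at substituted nitrogen path would have the lower barrier.

The level is ωB97M-V/def2-TZVP//B3LYP-D3(BJ)/def2-SVP in the gas phase and the energies are given in electronic energy, unless something else is named; a barrier is counted from the separated molecules. The blind forecast that the substituted carbon at substituted nitrogen path would have the lower barrier does not hold: the barrier in electronic energy above the separated molecules at ωB97M-V/def2-TZVP//B3LYP-D3(BJ)/def2-SVP in the gas phase on the substituted carbon at substituted nitrogen path, 18.9 kcal/mol, and that on the substituted carbon at terminal nitrogen path, 19.4 kcal/mol, are about the same.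

What do the two transition states look like? At each of them the reacting atoms form a ring of five atoms. By bond order is meant the Wiberg bond order in the IAO basis, at B3LYP-D3(BJ)/def2-SVP.

Take the substituted carbon at terminal nitrogen path, where C4 meets N9 and C6 meets N1. Here the carbon with two methyl groups goes to the bare nitrogen, and the methylene goes to the nitrogen with the cyanomethyl group. N1-C6 at the transition state of the substituted carbon at terminal nitrogen path, 2.19 Å, and N9-C4, 2.18 Å, are about the same. The two forming bonds have made 33% of their change in bond order on average at the transition state of the substituted carbon at terminal nitrogen path.

Now the substituted carbon at substituted nitrogen path, where C4 meets N1 and C6 meets N9. Here the carbon with two methyl groups and the nitrogen with the cyanomethyl group become direct neighbours. N9-C6 at the transition state of the substituted carbon at substituted nitrogen path, 2.11 Å, is shorter than N1-C4, 2.25 Å. The two forming bonds have made 33% of their change in bond order on average at the transition state of the substituted carbon at substituted nitrogen path.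

How far apart are the two barriers? The barrier in electronic energy above the separated molecules at ωB97M-V/def2-TZVP//B3LYP-D3(BJ)/def2-SVP in the gas phase of the substituted carbon at terminal nitrogen path and that of the substituted carbon at substituted nitrogen path lie 0.5 kcal/mol apart, which counts as about the same. The substituted carbon at substituted nitrogen path and the substituted carbon at terminal nitrogen path lie too close to name a winner.

What, then, can be said of the two saddle points side by side? Their place along the path comes as a shared fact: the transition state is early in both paths. The mean share of their change in bond order that the two forming bonds have made at the transition state of the substituted carbon at substituted nitrogen path, 33%, and that at the transition state of the substituted carbon at terminal nitrogen path, 33%, are about the same. Next comes the balance between the two forming bonds: the synchronicity at the transition state of the substituted carbon at substituted nitrogen path, 0.84, is smaller than that at the transition state of the substituted carbon at terminal nitrogen path, 0.98.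

How do the two rings compare once they are closed? The reaction energy in electronic energy between the separate, relaxed molecules of the two sides at ωB97M-V/def2-TZVP//B3LYP-D3(BJ)/def2-SVP in the gas phase on the substituted carbon at terminal nitrogen path, -35.1 kcal/mol, is lower than that on the substituted carbon at substituted nitrogen path, -32.7 kcal/mol.

One more pair of barriers stays to be set side by side. The barrier in electronic energy above the separated molecules at B3LYP-D3(BJ)/def2-SVP in the gas phase on the substituted carbon at substituted nitrogen path, 12.2 kcal/mol, and that on the substituted carbon at terminal nitrogen path, 13.2 kcal/mol, are about the same.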